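In `C[c:2]1[n:4][cH:1][cH:3][n:11][n:8]1` a methyl group sits on C2, which has N4 and N8 as neighbours, and a hydrogen sits on C3, which has C1 and N11 as neighbours. In `CS(=O)(=O)[C:10](C)=[CH2:5]` C10 carries a methyl group and a methylsulfonyl group, while C5 is a methylene end. The first of these molecules is a ring of six atoms, three of them nitrogen. Going round that ring from C2 to C3 passes N4 and C1 on one side and N8 and N11 on the other. The whole step as drawn is `C[c:2]1[n:4][cH:1][cH:3][n:11][n:8]1.CS(=O)(=O)[C:10](C)=[CH2:5]>>CS(=O)(=O)[C@@:10]1(C)[C@H:3]2[CH:1]=[N:4][C@:2](C)([N:8]=[N:11]2)[CH2:5]1`. The step drawn here, read from left to right, is a Diels-Alder reaction of an azine with an alkene.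

Two bonds form, C2-C5 and C3-C10, and each joins a ring carbon to a carbon of the alkene. C5 and C10 then stand as a bridge of two carbons between C2 and C3. The drawing of the product shows other changes as well. N8-N11 and N4-C1 are double bonds there, while C2-N4, C1-C3, C2-N8 and N11-C3 are single bonds. C5-C10 drops to a single bond. C2 and C10 keep their methyl groups, C10 keeps the methylsulfonyl group, and C3 keeps its hydrogen.

Energies and bond orders enter from here on. Unless something else is named, an energy here is an electronic energy at B3LYP-D3(BJ)/def2-SVP in the gas phase, and a barrier is counted from the complex of the two partners. The charges are IAO charges and the bond orders are of Wiberg's kind, in the IAO basis.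

How far apart do C2 and C5 stand, and C3 and C10, at a point on the climb? At 24% of the stretch of the path in which the bonds change the electronic energy at B3LYP-D3(BJ)/def2-SVP in the gas phase is 17.5 kcal/mol above the complex of the two partners, with C2-C5 at 2.39 Å (bond order 0.13), C3-C10 at 2.45 Å (0.12).

Where on the path does the transition state lie? The transition state comes at 55% of the stretch of the path in which the bonds change. The path runs in one stage.

How far have the bond changes come at that point? Judged by how far the bond changes have come at the transition state, 45% on average (under 40% early, over 60% late), the transition state is central; the per cent of the stretch says where it lies on the way, which is another measure.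

How high is the barrier? The calculation gives a 25.3 kcal/mol barrier in electronic energy above the complex of the two partners at B3LYP-D3(BJ)/def2-SVP in the gas phase. Beside it stands a 26.4 kcal/mol barrier in electronic energy above the complex of the two partners at ωB97M-V/def2-TZVP//B3LYP-D3(BJ)/def2-SVP in the gas phase.

What do C2-C5 and C3-C10 look like on the far side of the transition state? At 96% of the stretch of the path in which the bonds change the electronic energy at B3LYP-D3(BJ)/def2-SVP in the gas phase is 2.5 kcal/mol above the complex of the two partners, with C2-C5 at 1.66 Å (bond order 0.88), C3-C10 at 1.72 Å (0.85). At 96% of that stretch the path is not yet at its end: the energy there lies 6.3 kcal/mol above the minimum at the product end of the path. The step comes with a reaction energy of -3.8 kcal/mol in electronic energy between the minima at the two ends of the path at B3LYP-D3(BJ)/def2-SVP in the gas phase. For steps of this kind the more reliable ωB97M-V/def2-TZVP puts the reaction energy about 6 kcal/mol lower than B3LYP-D3(BJ)/def2-SVP does, which would make it about -10 kcal/mol for this step.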